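Question: how high is the barrier of the step `[CH3:5][CH:3]=[CH2:9].[H]/N=[C:6](/N)[NH:7]O>>[H]/N=[C:6](/N)[CH2:9][CH:3]=[CH2:5].O[NH2:7]` at each of four levels of theory, and what reaction energy goes with it?

Answer: in `[CH2:9]=[CH:3][CH3:5]` the methyl carbon C5 carries the hydrogen H5 and is bonded to C3, which is double-bonded to the methylene end C9. In `[H]/N=[C:6](/N)[NH:7]O` the carbon C6 carries three nitrogens: an imine nitrogen, an amino group and N7, and N7 in turn bears a hydroxyl group. The drawn products are `[H]/N=[C:6](/N)[CH2:9][CH:3]=[CH2:5]`, with an allyl group on C6, and hydroxylamine, `[NH2:7]O`. So C6 exchanges N7 for C9, and H5 passes from C5 to N7. Two bonds form, C9-C6 and H5-N7, and two break, N7-C6 and C5-H5. C5-C3 rises to a double bond and C3-C9 drops to a single bond. At the saddle point the reacting atoms form a ring of six atoms.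

The saddle point and the minima on both sides were optimised at B3LYP-D3(BJ)/def2-SVP in gas phase; every other level is a single point on those geometries. What does each of the other levels do to the barrier, and how high does the barrier then stand at each level? Energies are given in electronic energy at B3LYP-D3(BJ)/def2-SVP in the gas phase, unless something else is named, and a barrier is counted from the separated molecules.

Take first the level that shares its basis set with the level of the geometries. Set against B3LYP-D3(BJ)/def2-SVP, B3LYP/def2-SVP//B3LYP-D3(BJ)/def2-SVP raises the barrier, counted from the separated molecules, by 7.9 kcal/mol, both in electronic energy in the gas phase. Next come the two levels that share a basis set with each other. Taking them in turn, set against B3LYP-D3(BJ)/def2-SVP, M06-2X/def2-TZVP//B3LYP-D3(BJ)/def2-SVP raises the barrier, counted from the separated molecules, by 8.7 kcal/mol, both in electronic energy in the gas phase. Set against B3LYP-D3(BJ)/def2-SVP, ωB97M-V/def2-TZVP//B3LYP-D3(BJ)/def2-SVP raises the barrier, counted from the separated molecules, by 9.7 kcal/mol, both in electronic energy in the gas phase.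

How high, then, is the barrier itself at each level? Keeping the structures of the saddle point and of the minima on both sides as B3LYP-D3(BJ)/def2-SVP gave them, the barrier in electronic energy above the separated molecules in the gas phase is 57.2 kcal/mol at B3LYP-D3(BJ)/def2-SVP, 65.1 kcal/mol at B3LYP/def2-SVP, 65.9 kcal/mol at M06-2X/def2-TZVP and 67.0 kcal/mol at ωB97M-V/def2-TZVP.

Now the reaction energies, in the same sequence. The step carries a reaction energy in electronic energy between the separate, relaxed molecules of the two sides at B3LYP-D3(BJ)/def2-SVP in the gas phase that comes to 6.8 kcal/mol. Then comes a reaction energy in electronic energy between the separate, relaxed molecules of the two sides at B3LYP/def2-SVP//B3LYP-D3(BJ)/def2-SVP in the gas phase that comes to 8.1 kcal/mol. Next stands a reaction energy in electronic energy between the separate, relaxed molecules of the two sides at M06-2X/def2-TZVP//B3LYP-D3(BJ)/def2-SVP in the gas phase that comes to 4.8 kcal/mol. The series closes with a reaction energy in electronic energy between the separate, relaxed molecules of the two sides at ωB97M-V/def2-TZVP//B3LYP-D3(BJ)/def2-SVP in the gas phase that comes to 4.1 kcal/mol.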